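Which groups sit on or next to the reacting atoms of `Br[c:7]1[cH:2][cH:4]o[cH:9]1.C[C:1](C=O)=[CH2:6]>>C[C@@:1]1(C=O)[C@@H:9]2O[C@@H:4]([CH:2]=[C:7]2Br)[CH2:6]1`? C1 carries a methyl group and a formyl group, and its double-bond partner C6 is a methylene end. C9 and C4 each carry one hydrogen and the ring oxygen. The bromine stands on C7, next to C9, and C2, next to C4, carries a hydrogen.

As drawn, from left to right, this step is a Diels-Alder reaction.

What are the two molecules? The diene `Br[c:7]1[cH:2][cH:4]o[cH:9]1` is a furan with one bromine on its ring, and its four carbons run C4, C2, C7, C9, with the ring oxygen closing the loop between C4 and C9. The partner `[CH2:6]=[C:1](C)C=O` is an aldehyde whose carbon-carbon double bond is C6-C1.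

Which end of the partner meets which end of the furan? Two bonds form. C4-C6 joins the methylene end to the ring carbon two bonds away from C7, and C9-C1 joins the carbon with the methyl and formyl groups to the ring carbon next to the bromine.

What happens to the bonds already there? C6-C1 drops to a single bond. Inside the furan ring, C4-C2 and C7-C9 drop to single bonds, and C2-C7 rises to a double bond. The formyl group stays as drawn, and the ring oxygen keeps both its bonds to carbon.

What is new in `C[C@:1]1(C=O)[CH2:6][C@@H:4]2[CH:2]=[C:7](Br)[C@H:9]1O2`? The oxygen now bridges C4 and C9, which are linked on one side through C6 and C1 and on the other through C2 and C7. C1 bears no hydrogen, and the bromine now stands on a carbon of the new double bond. C1, C9 and C4 are stereocentres as drawn.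

The geometries come from B3LYP-D3(BJ)/def2-SVP; the barriers, electronic energies in the gas phase, count from the separated molecules. -9.6 kcal/mol: by so much this step's barrier moves from B3LYP/def2-SVP, 25.8 kcal/mol, to B3LYP-D3(BJ)/def2-SVP, 16.2 kcal/mol. In its class, 3,831 steps computed alike, the same change comes to -10.5 kcal/mol in the median and to between -12.3 kcal/mol and -9.0 kcal/mol in eight of ten: this step lies inside that span. For a next step of this class computed alike: add the class's median to the barrier at B3LYP/def2-SVP and allow for 1.8 kcal/mol: so near the sum came to the barrier at B3LYP-D3(BJ)/def2-SVP in eight of ten or more of these steps. On this step itself 25.8 kcal/mol with the median added gives 15.3 kcal/mol, 0.9 kcal/mol from the 16.2 kcal/mol at B3LYP-D3(BJ)/def2-SVP: within that allowance.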